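`C[O:4][CH2:6][N:7]=[C:3]=N`

Carbon C6 carries two hydrogens and two heteroatoms, the methoxy oxygen O4 and the nitrogen N7, in the step `C[O:4][CH2:6][N:7]=[C:3]=N>>[H]/N=[C:3](/[N:7]=[CH2:6])[O:4]C`. By its class are meant the steps of two public data sets, computed anew, that share its pattern of bonds formed, broken and changed in order between the same elements.

What stands on the other side of N7? N7 is doubly bonded to C3, and C3 is doubly bonded to a terminal nitrogen that bears one hydrogen. The reactant is a carbodiimide with a methoxymethyl group on N7. C3 carries nothing beyond its two nitrogens. O4 is bonded to C6 and to a methyl group. No atom in either structure bears a formal charge.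

How are the reacting atoms related? C6 and C3 are both bonded to N7, and O4 stands on C6. The two structures are isomers, and the step is a shift of the methoxy group from C6 to C3.

Which bonds change? O4-C3 forms and C6-O4 breaks: one bond forms and one breaks. N7-C3 drops to a single bond, and C6-N7 rises to a double bond. The methyl group and the terminal nitrogen with its hydrogen are among the groups that keep their bonds.

What shape do the reacting atoms take at the saddle point? O4, C6, N7 and C3 form a ring of four atoms there.

What does the product carry? C3 now bears three heteroatoms: O4 with its methyl group, N7, and the imine nitrogen with its hydrogen. C6 is a methylene end on N7.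

Both barriers are electronic energies in the gas phase, counted from the minimum at the reactant end of the path, on geometries from B3LYP-D3(BJ)/def2-SVP. At B3LYP/def2-SVP this step's barrier is 53.9 kcal/mol, at B3LYP-D3(BJ)/def2-SVP 53.5 kcal/mol: a move by -0.4 kcal/mol. The class's own record, 72 steps computed alike: a median move of -0.7 kcal/mol, eight of ten from -1.3 kcal/mol to -0.2 kcal/mol: this step lies inside that span. In eight of ten or more of these steps the class's median, added to the barrier at B3LYP/def2-SVP, gave the barrier at B3LYP-D3(BJ)/def2-SVP to within 0.6 kcal/mol: on a next step of the class computed alike allow for that much. For this step too the sum came within the allowance: 53.2 kcal/mol, 0.3 kcal/mol from its barrier at B3LYP-D3(BJ)/def2-SVP; with nothing added the two barriers lie 0.4 kcal/mol apart; this step is one of the 72 steps counted.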